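Bonds made and broken: read them by their labels off `Fc1ccccc1[C:2]1=[CH:5][CH2:8][CH2:3]1>>Fc1ccccc1[C:2]([CH:5]=[CH2:8])=[CH2:3]`. As drawn, from left to right, this step is an electrocyclic ring opening of a cyclobutene.

The starting material is `Fc1ccccc1[C:2]1=[CH:5][CH2:8][CH2:3]1`. Its four-membered ring is built from C2, C5, C8 and C3, joined in that order, with C3 bonded back to C2. The ring holds one double bond, C5-C2, and the ring bond across from it is C8-C3. C2 has no hydrogen and carries the benzene ring. C5 bears one hydrogen and nothing else outside the ring. C8 and C3 are methylene carbons, each with two hydrogens. On the benzene ring, the fluorine stands on the carbon next to the one bonded to C2, the ortho position. The substituted end of the double bond is therefore C2, and the other end, C5, has just its hydrogen.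

Now the changes as drawn. C8-C3 breaks, and the four-membered ring opens with it. C5-C2 drops to a single bond. C8-C5 rises to a double bond. C2-C3 rises to a double bond. No atom gains or loses a hydrogen, and the fluorine and the benzene ring stay as they are on both sides of the arrow.

The product, `[CH2:8]=[CH:5][C:2](=[CH2:3])c1ccccc1F`, is an open chain running C3, C2, C5, C8, with double bonds at both ends of it. C3 and C8 are now terminal methylene ends, and C2 keeps the benzene ring as its branch on the chain.

Electronic energies in the gas phase, barriers from the reactant at its lowest located minimum; both levels on geometries from B3LYP-D3(BJ)/def2-SVP. The barrier of this step: 37.7 kcal/mol at B3LYP/def2-SVP; 37.0 kcal/mol at B3LYP-D3(BJ)/def2-SVP; the move, -0.7 kcal/mol. Of its class 208 steps are computed alike: for them that move has a median of -0.7 kcal/mol, and eight of ten lie between -1.0 kcal/mol and +0.1 kcal/mol: this step lies inside that span. In eight of ten or more of these steps the class's median, added to the barrier at B3LYP/def2-SVP, gave the barrier at B3LYP-D3(BJ)/def2-SVP to within 0.8 kcal/mol: on a next step of the class computed alike allow for that much. For this step the sum is 37.0 kcal/mol and the barrier at B3LYP-D3(BJ)/def2-SVP 37.0 kcal/mol: 0.0 kcal/mol apart, within the allowance.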